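The forecaster had the two drawn molecules, the product, the list of bonds that change, and the method to be used. It had no geometry and no energy. To fix the names, partner A is `[N-:2]=[N+:8]=[N:7]c1ccccc1Cl`, which bears N2, N7 and N8, and partner B is `C[C:9]1=[CH:5]C1`, which bears C5 and C9. On the drawing, the azide chain of partner A runs from the aryl-bearing N7 through N8 to the terminal N2. Partner B is a three-membered carbon ring whose double bond joins C5 and C9, and C9 carries the methyl group. In the product N7-C5 is a new bond and N2-C9 is a new bond, so a five-membered ring is fused onto the three-membered one.

The forecaster reasoned that the small ring stores energy that would be given back as its alkene carbons move toward tetrahedral. It mistakenly thought that these carbons are already bent the way the new bonds need; in fact they are planar, with their angles distorted only within the plane of the ring. On that reasoning it expected an easy cycloaddition, with a barrier below what an ordinary alkene would show with the same azide. For the geometry, the forecaster argued that the aryl-bearing nitrogen should be the more nucleophilic end of the azide and that the unsubstituted carbon should be the more accessible end of the alkene. It therefore expected the bond between those two atoms to be the shorter one at the saddle point. The bond to the methyl-bearing carbon was expected to be the longer one, since the forecaster thought the methyl group would get in the way and the electronic match would be weaker there. Because it expected a lot of energy to be released, the forecaster reasoned that the saddle point should come early, with both new bonds still long.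

Now to the calculation, starting with the geometry. The optimised saddle point has N7-C5 at 2.24 Å at the transition state. The forecast of 2.15 Å for N7-C5 came out 0.09 Å too short, which counts as a hit. The other contact appears as N2-C9 at 2.21 Å. For this second distance, the forecast of 2.30 Å for N2-C9 came out 0.09 Å too long, which counts as a hit. Set side by side, N7-C5 at the transition state, 2.24 Å, and N2-C9, 2.21 Å, are about the same.

How far have the bonds come at that point? A word on definitions is needed here: the charges are IAO charges and the bond orders are of Wiberg's kind, in the IAO basis, at B3LYP-D3(BJ)/def2-SVP. By that measure N7-C5 stands at 24% of its change in bond order at the transition state, and N2-C9 stands at 26% of its change in bond order. Within partner B, the alkene bond shows a bond order of 1.58 for C5-C9. As to where the saddle point lies along the path, the blind forecast that the transition state would be early holds: the saddle point is early.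

Then the energies, with the convention stated once: unless something else is named, an energy here is an electronic energy at ωB97M-V/def2-TZVP on geometries from B3LYP-D3(BJ)/def2-SVP in the gas phase, and a barrier is counted from the complex of the two partners. Closing the ring comes with a -49.5 kcal/mol reaction energy in electronic energy between the minima at the two ends of the path at ωB97M-V/def2-TZVP//B3LYP-D3(BJ)/def2-SVP in the gas phase. What does it cost to bring each partner into its saddle-point shape? Here the electronic distortion energy of partner B at B3LYP-D3(BJ)/def2-SVP in the gas phase, 6.4 kcal/mol, is smaller than that of partner A, 14.8 kcal/mol. The climb itself comes out as a 19.3 kcal/mol barrier in electronic energy above the complex of the two partners at ωB97M-V/def2-TZVP//B3LYP-D3(BJ)/def2-SVP in the gas phase. The blind forecast of 12.0 kcal/mol for the barrier in electronic energy above the complex of the two partners at ωB97M-V/def2-TZVP//B3LYP-D3(BJ)/def2-SVP in the gas phase came out 7.3 kcal/mol too low.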